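`Cl[C:6]#[N+:7][O-:2].C[C:4](c1ccc(OC(F)(F)F)cc1)=[S:1]`

Student: What does putting a chloro group in place of the hydrogen on C6 do to this ring closure?

Tutor: Start with what stays the same in both reactions. Here is the chloro reaction as drawn: `Cl[C:6]#[N+:7][O-:2].C[C:4](c1ccc(OC(F)(F)F)cc1)=[S:1]>>C[C@:4]1(c2ccc(OC(F)(F)F)cc2)[O:2][N:7]=[C:6](Cl)[S:1]1`. Both reactions use the same partner, `C[C:4](=[S:1])c1ccc(OC(F)(F)F)cc1`, with a methyl group and a ring carrying a trifluoromethoxy group on C4. The other partner in both brings a chain of three atoms, C6, N7 and O2, with C6 and O2 at its ends. In both, C6-S1 forms, O2-C4 forms, C6-N7 drops from a triple to a double bond, and S1-C4 drops to a single bond. A ring of five atoms closes: C4, O2, N7, C6 and S1.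

One thing differs, the group on C6. The hydrogen member starts from `[CH:6]#[N+:7][O-:2]` and the chloro member from `[O-:2][N+:7]#[C:6]Cl`. The group stands directly on a reacting atom. C6 is one end of the new C6-S1 bond. O2-C4 forms at the other end of the chain.

So there are three questions to ask. What happens to the barrier? What happens at each of the two new bonds? What happens at C6 itself?

Take the barrier to begin with. A word on the energies: barriers are counted from the separated molecules; unless something else is named they are given in electronic energy, in the gas phase, at ωB97M-V/def2-TZVP//B3LYP-D3(BJ)/def2-SVP. In the calculation, from the hydrogen member to the chloro member the barrier in electronic energy above the separated molecules at ωB97M-V/def2-TZVP//B3LYP-D3(BJ)/def2-SVP in the gas phase goes down by 4.3 kcal/mol, from 6.6 kcal/mol to 2.3 kcal/mol.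

Now look at each member's transition state. For the terms used from here on, by bond order is meant the Wiberg bond order in the IAO basis, by charge the IAO charge, at B3LYP-D3(BJ)/def2-SVP. As for the position on the path, the transition state is early in both members.

The group sits on C6. The next bond to ask about is C6-S1. How long is it in each member? C6-S1 at the transition state of the hydrogen member, 2.38 Å, is shorter than that bond at the transition state of the chloro member, 2.47 Å. Then turn to the other end of the chain: how far apart are O2 and C4? O2-C4 at the transition state of the chloro member, 2.55 Å, is longer than that bond at the transition state of the hydrogen member, 2.47 Å.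

What charge sits on C6, the atom that carries the change? The charge on C6 at the transition state of the chloro member, -0.07 e, is more positive than that at the transition state of the hydrogen member, -0.14 e. Among the other reacting atoms, the two members are about the same in the charge on O2, the charge on S1 and the charge on C4, all at the transition state.

Where does each reaction end? The reaction energy in electronic energy between the separate, relaxed molecules of the two sides at ωB97M-V/def2-TZVP//B3LYP-D3(BJ)/def2-SVP in the gas phase for the hydrogen member, -45.0 kcal/mol, is higher than that for the chloro member, -54.7 kcal/mol. The pair also has a second set of barriers, taken with the method used for the geometries: the barrier in electronic energy above the separated molecules at B3LYP-D3(BJ)/def2-SVP in the gas phase for the hydrogen member, 2.1 kcal/mol, is higher than that for the chloro member, -2.5 kcal/mol.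

Does the O2-C4 distance at the transition state go along with the barrier in this pair?

In this pair the lower barrier in electronic energy above the separated molecules at ωB97M-V/def2-TZVP//B3LYP-D3(BJ)/def2-SVP in the gas phase goes with the longer O2-C4 distance at the transition state.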